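Two new bonds have to be made in the step `C[N-:6][N+:2]#[C:8]C(F)(F)F.CC(=O)N[C:4](C)=[CH2:3]>>CC(=O)N[C@@:4]1(C)[N:6](C)[N:2]=[C:8](C(F)(F)F)[CH2:3]1`: C8-C3 and N6-C4. No bond is drawn as breaking outright; the remaining change lies in bond multiplicity. C8-N2, a triple bond as drawn in the partner on the left, drops to a double bond, and C3-C4 drops to a single bond. The partner on the left carries a methyl group on N6, which bears the formal negative charge; N2 bears the formal positive charge, and C8 holds the trifluoromethyl group. The partner on the right has a methylene end at C3, while C4 holds a methyl group and the nitrogen of the acetamide unit. So the methylene end is joined to the carbon with the trifluoromethyl group, and the substituted alkene carbon is joined to the methylated nitrogen. The product is a five-membered ring of C4, N6, N2, C8 and C3, in which C4 is a stereocentre.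

As drawn, from left to right, this step is a 1,3-dipolar cycloaddition of a nitrile imine to an alkene.

This discussion concerns one saddle point. It and the minima on both sides were optimised at B3LYP-D3(BJ)/def2-SVP, and every other level in this discussion is a single point on those geometries. How high does the barrier of this step come out at each level? How far apart do the levels place it? And what reaction energy does each level give for the two ends of the path?

For the energies that come next, the level is B3LYP-D3(BJ)/def2-SVP in the gas phase, the energies are given in electronic energy and a barrier is counted from the complex of the two partners, unless something else is named. The shifts come in sequence, from the geometry's own level to each single point. With B3LYP-D3(BJ)/def2-SVP as the reference, PBE0-D3(BJ)/def2-TZVP//B3LYP-D3(BJ)/def2-SVP gives a barrier, counted from the complex of the two partners, that is 1.3 kcal/mol lower, in electronic energy in the gas phase. Turning to the second single point, with B3LYP-D3(BJ)/def2-SVP as the reference, ωB97M-V/def2-TZVP//B3LYP-D3(BJ)/def2-SVP moves the barrier, counted from the complex of the two partners, by no more than 0.9 kcal/mol, in electronic energy in the gas phase: the two values count as about the same. For the third single point, with B3LYP-D3(BJ)/def2-SVP as the reference, ωB97X-D/def2-TZVP//B3LYP-D3(BJ)/def2-SVP gives a barrier, counted from the complex of the two partners, that is 1.6 kcal/mol higher, in electronic energy in the gas phase.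

The barriers themselves come in the same order of levels. The barrier in electronic energy above the complex of the two partners in the gas phase, always with the saddle point and the minima on both sides as optimised at B3LYP-D3(BJ)/def2-SVP, comes to 10.5 kcal/mol at B3LYP-D3(BJ)/def2-SVP, 9.2 kcal/mol at PBE0-D3(BJ)/def2-TZVP, 11.4 kcal/mol at ωB97M-V/def2-TZVP and 12.1 kcal/mol at ωB97X-D/def2-TZVP.

Now the product end of the path, with the ring closed. The geometry's own level yields a -57.5 kcal/mol reaction energy in electronic energy between the minima at the two ends of the path at B3LYP-D3(BJ)/def2-SVP in the gas phase. The first single point yields a -64.9 kcal/mol reaction energy in electronic energy between the minima at the two ends of the path at PBE0-D3(BJ)/def2-TZVP//B3LYP-D3(BJ)/def2-SVP in the gas phase. Next comes a -67.3 kcal/mol reaction energy in electronic energy between the minima at the two ends of the path at ωB97M-V/def2-TZVP//B3LYP-D3(BJ)/def2-SVP in the gas phase, and the sequence closes with a -64.8 kcal/mol reaction energy in electronic energy between the minima at the two ends of the path at ωB97X-D/def2-TZVP//B3LYP-D3(BJ)/def2-SVP in the gas phase.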